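`C[C:6](C)=[O+:7][O-:9].Clc1cccc(CC[SH:4])c1`

If C6-S4 and O9-H4 must form and S4-H4 must break in `C[C:6](C)=[O+:7][O-:9].Clc1cccc(CC[SH:4])c1>>C[C:6](C)([O:7][OH:9])[S:4]CCc1cccc(Cl)c1`, what is each molecule, and what stands at each reacting atom?

The step drawn here, read from left to right, is an addition of the S-H bond of a single thiol molecule across a carbonyl oxide, computed in the gas phase.

Start with the molecule `C[C:6](C)=[O+:7][O-:9]`. Its carbon, C6, carries two methyl groups and is drawn with a double bond to O7. O7 bears a formal positive charge and is joined to O9, the terminal oxygen, which bears a formal negative charge. Now the thiol, `Clc1cccc(CC[SH:4])c1`. Its sulfur, S4, carries H4 and a chain of two methylene groups, and that chain ends on a benzene ring. The ring also bears a chlorine atom, meta to the chain.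

The two molecules become one, the product `C[C:6](C)([O:7][OH:9])[S:4]CCc1cccc(Cl)c1`. S4 attaches to C6 as C6-S4 forms, a new bond to the carbon that held the double bond. C6-O7 drops to a single bond. C6 now has four single bonds, to the two methyl carbons, O7 and S4. H4 passes from S4 to O9: S4-H4 breaks, and O9-H4 is the new bond. In the product, S4 stands between C6 and a methylene group of the chain, and it carries no hydrogen. O7 is bonded to C6 and O9, O9 is bonded to O7 and the former H4, and neither oxygen bears a formal charge.

The geometries come from B3LYP-D3(BJ)/def2-SVP and stay the same at both levels; electronic energies in the gas phase are used throughout; a reaction energy is the difference between the separate, relaxed molecules of the two sides. At B3LYP/def2-SVP this step's reaction energy is -33.4 kcal/mol; at B3LYP-D3(BJ)/def2-SVP it is -42.9 kcal/mol, a shift of -9.5 kcal/mol. For this class (92 counted steps), the median shift is -8.5 kcal/mol, with eight of ten between -9.9 kcal/mol and -7.4 kcal/mol; this step, one of those counted, lies inside that span. With a further step of this class in hand, its reaction energy at B3LYP/def2-SVP less 8.5 kcal/mol stands for the one at B3LYP-D3(BJ)/def2-SVP, usually to within 1.4 kcal/mol (how far that span reaches from its median); the margin tells how well the one level can stand in for the other in this class, not how accurate either is. Worked on this step, -33.4 kcal/mol less 8.5 kcal/mol makes -41.9 kcal/mol; the calculation at B3LYP-D3(BJ)/def2-SVP has -42.9 kcal/mol; the difference, 1.0 kcal/mol, is inside the margin; if the 8.5 kcal/mol is left out, the gap comes to 9.5 kcal/mol.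

How often such an estimate holds was counted on some computed cases of the class; for further cases it may hold less often.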